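Question: where on its path does the saddle point of the step `[CH:4]#[N+:1][O-:3].O=C1CCC[CH:7]=[C:2]1Cl>>O=C1CCC[C@@H:7]2[O:3][N:1]=[CH:4][C@:2]12Cl` lie, and where does that place it among steps of its own class?

Answer: two bonds have to be made, C4-C2 and O3-C7. None has to be broken outright: C4-N1 drops to a double bond, C2-C7 drops to a single bond, and N1-O3 is drawn as a single bond on both sides. These changes join two molecules into one.

As drawn, from left to right, this step is a 1,3-dipolar cycloaddition of a nitrile oxide to an alkene.

The nitrile oxide is `[CH:4]#[N+:1][O-:3]`, a chain of the three heavy atoms C4, N1 and O3. C4 carries one hydrogen and is joined to N1 by the triple bond; N1 carries the formal positive charge and O3 the formal negative charge. The alkene is `O=C1CCC[CH:7]=[C:2]1Cl`, a ring of six carbon atoms that holds a ketone carbonyl group and the double bond C2-C7. C2 bears a chlorine atom and is bonded directly to the carbonyl carbon, which has no label. C7 bears one hydrogen and is bonded to a methylene group, one of three that link it to the carbonyl carbon.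

In the step as drawn, the carbon end of the nitrile oxide, C4, goes to the chlorine-bearing C2, and the oxygen end, O3, goes to the hydrogen-bearing C7. At the saddle point the reacting atoms C4, N1, O3, C7 and C2 form a ring of five atoms. The product is `O=C1CCC[C@@H:7]2[O:3][N:1]=[CH:4][C@:2]12Cl`. In it C2 carries chlorine, the carbonyl carbon, C7 and C4, and C7 carries hydrogen, a methylene group, C2 and O3; both are stereocentres as drawn. C4 keeps its hydrogen and stands double-bonded to N1, and N1 is bonded to O3, with both formal charges gone. The carbonyl group and the three methylene groups are unchanged as drawn, and C2 and C7 are the two atoms shared by the rings of the product. What remains to be placed is the position of the saddle point on the path between these ends, as measured on C4-C2 and O3-C7.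

At B3LYP-D3(BJ)/def2-SVP in the gas phase: electronic energies, counted from the complex of the two partners; a bond's progress is the share made of its change in Wiberg bond order between the path's two ends. This step's barrier is 18.4 kcal/mol and its reaction energy -28.1 kcal/mol. At the saddle point C4-C2 measures 2.17 Å (bond order 0.30) and O3-C7 measures 2.23 Å (bond order 0.27). At the saddle point the two forming bonds have come 30% of their way on the mean; its class, 1,461 steps computed alike, has a median of 26%, with eight of ten from 21% to 31%: this step lies at the upper edge of that span, within a point of its end. Up to a reaction energy of -34.6 kcal/mol, their median, these steps make up the more downhill half, with saddle points at a median of 24%; the other half at 29%: in this class the bonds have come less far at the saddle points of the more downhill steps; this step is of the less downhill half. Its class beside two others computed alike, in the order of their median reaction energies; each gives that median and the median of how far the bonds have come at the saddle points: this step's own class, 1,461 steps: -34.6 kcal/mol, 26%; 614 steps of the kind a hetero-Diels-Alder reaction of a diene with a heterodienophile: -15.4 kcal/mol, 43%; 45 steps of the kind a loss of dihydrogen from a cyclohexa-1,4-diene to an arene: -3.4 kcal/mol, 47%. Within 5 points of the median of this step's class: there lie eight of ten or more of its steps, and so much a next step of the class has to allow for; less far the more downhill that next step is. For steps of this kind the more reliable ωB97M-V/def2-TZVP puts the reaction energy about 10 kcal/mol lower than B3LYP-D3(BJ)/def2-SVP does, which would make it about -38 kcal/mol for this step. At ωB97M-V/def2-TZVP the median reaction energy for this step's class would be about -45 kcal/mol in place of -34.6 kcal/mol.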